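The bonds at stake are read off the reaction as drawn, `CS[C:4](=[S:9])[O:1][c:2]1ccc(C(=O)N(C)C)cc1>>CS[C:4]([S:9][c:2]1ccc(C(=O)N(C)C)cc1)=[O:1]`: C2-S9 forms and C2-O1 breaks. C2 belongs to a six-membered carbon ring that carries the dimethylamide group on the carbon opposite to it. On the left C2 is bound to O1, and O1 is bound to C4; on the right C2 is bound to S9, and S9 is bound to C4. The carbon C4 keeps its methylthio group on both sides. In the same step, O1-C4 rises to a double bond and C4-S9 drops to a single bond. The step drawn here, read from left to right, is a 1,3 shift of an aryl group from oxygen to sulfur in O-aryl thiono compounds.

What is open can be put plainly. How much energy separates the reactant from the saddle point on the way from O1 to S9? Is that amount a single number, or does it depend on how the energy is defined and computed? And what becomes of the answer when the same structures are handed to other methods? Any figure quoted for this step needs its conditions stated along with it. The setting, unless another is named: electronic energy, ωB97M-V/def2-TZVP//B3LYP-D3(BJ)/def2-SVP, the gas phase, with a barrier measured from the reactant at its lowest located minimum.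

For the passage of C2 from O1 to S9, the calculation finds a barrier of 41.3 kcal/mol above the reactant at its lowest located minimum, in electronic energy at ωB97M-V/def2-TZVP//B3LYP-D3(BJ)/def2-SVP in the gas phase. This is one number for one saddle point, and it carries the choices named with it.

Now hold the structures still and change only the method that evaluates their energies. The saddle point and the two minima stay the same throughout the comparison, and the energy differences alone are open. What does each method report for this one saddle point? With the saddle point and the minima on both sides kept as optimised at B3LYP-D3(BJ)/def2-SVP, the barrier in electronic energy above the reactant at its lowest located minimum in the gas phase comes to 39.9 kcal/mol at B3LYP-D3(BJ)/def2-SVP, 39.3 kcal/mol at B3LYP/6-31G(d), 38.5 kcal/mol at PBE0-D3(BJ)/def2-TZVP, 41.8 kcal/mol at ωB97X-D/def2-TZVP and 41.3 kcal/mol at ωB97M-V/def2-TZVP.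

Each of these values can also be read against the level at which the geometries were optimised. How far does the barrier move from there? Three of the changes stand as separate comparisons. First, in electronic energy in the gas phase, the change from B3LYP-D3(BJ)/def2-SVP to B3LYP/6-31G(d)//B3LYP-D3(BJ)/def2-SVP moves the barrier, counted from the reactant at its lowest located minimum, by 0.6 kcal/mol: the two values count as about the same. Second, in electronic energy in the gas phase, the change from B3LYP-D3(BJ)/def2-SVP to PBE0-D3(BJ)/def2-TZVP//B3LYP-D3(BJ)/def2-SVP lowers the barrier, counted from the reactant at its lowest located minimum, by 1.4 kcal/mol. Third, in electronic energy in the gas phase, the change from B3LYP-D3(BJ)/def2-SVP to ωB97X-D/def2-TZVP//B3LYP-D3(BJ)/def2-SVP raises the barrier, counted from the reactant at its lowest located minimum, by 1.9 kcal/mol.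

That leaves the other end of the path. Where does the step lead, once C2 is bound to S9 and O1 is the oxygen of the carbonyl group in `CSC(=O)Sc1ccc(C(=O)N(C)C)cc1`? The step ends with a reaction energy of -14.0 kcal/mol between the minima at the two ends of the path, in electronic energy at ωB97M-V/def2-TZVP//B3LYP-D3(BJ)/def2-SVP in the gas phase. The calculation also returns a reaction energy of -12.8 kcal/mol between the minima at the two ends of the path, in electronic energy at B3LYP-D3(BJ)/def2-SVP in the gas phase.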